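The molecule `C=C/[CH:5]=[N+:8](/[CH2-:2])C` carries a vinyl group on C5 and a methyl group on N8, and its other carbon end, C2, is a methylene. The alkyne `C[C:7]#[C:9]C(F)F` has a methyl group on C7 and, in this member, a difluoromethyl group on C9. All four members undergo one drawn change, here `C=C/[CH:5]=[N+:8](\C)[CH2-:2].C[C:7]#[C:9]C(F)F>>C=C[C@H:5]1[N:8](C)[CH2:2][C:9](C(F)F)=[C:7]1C`. C5-C7 and C2-C9 form, and a ring of five atoms closes through C5, N8, C2, C9 and C7. C5-N8 drops to a single bond, and the triple bond C7-C9 ends as the double bond of the new ring. The reacting atoms form a ring of five atoms at the transition state of every member.

What differs sits on C9, directly at one of the two new bonds. Two members attach a saturated carbon there. In the difluoromethyl member that carbon bears two fluorines; in the cyanomethyl member, `CC#CCC#N`, it is a methylene joined to the carbon of a cyano group. The other two members attach a ring carbon. In the oxazol-2-yl member, `CC#Cc1ncco1`, that carbon lies between the ring nitrogen and the ring oxygen; in the 3-furyl member, `CC#Cc1ccoc1`, one ring carbon stands between it and the ring oxygen.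

The forecaster reasoned that the barrier would depend on how low the empty orbital of the alkyne sat and how well the group on C9 would stabilise negative character at that carbon. The forecaster expected that the oxazol-2-yl member would react most easily, because that ring should be distinctly electron-poor and should spread the charge at C9. The forecaster judged that the two fluorines should pull strongly enough to place the difluoromethyl member second. The forecaster expected that the 3-furyl member would come third, because the furan ring should push density into the alkyne and partly cancel the gain from conjugation. The forecaster reasoned that the cyano group should act only weakly through the saturated methylene, and it expected that the cyanomethyl member would have the highest barrier.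

What follows is electronic energy at ωB97M-V/def2-TZVP on geometries from B3LYP-D3(BJ)/def2-SVP in the gas phase, with each barrier counted from the complex of the two partners, wherever nothing else is named. Now the barriers. The blind forecast that the barriers would rise in the order the oxazol-2-yl member, the difluoromethyl member, the 3-furyl member and the cyanomethyl member does not hold: in rising order of the barrier in electronic energy above the complex of the two partners at ωB97M-V/def2-TZVP//B3LYP-D3(BJ)/def2-SVP in the gas phase: the difluoromethyl member, 4.9 kcal/mol; the oxazol-2-yl member, 6.6 kcal/mol, and the cyanomethyl member, 7.1 kcal/mol, about the same; the 3-furyl member, 8.9 kcal/mol. The calculation gives the series a range of 4.0 kcal/mol between the lowest and the highest value of the barrier in electronic energy above the complex of the two partners at ωB97M-V/def2-TZVP//B3LYP-D3(BJ)/def2-SVP in the gas phase in the series. Turning to the two ends of the path, in rising order of the reaction energy in electronic energy between the minima at the two ends of the path at ωB97M-V/def2-TZVP//B3LYP-D3(BJ)/def2-SVP in the gas phase: the oxazol-2-yl member, -77.2 kcal/mol; the difluoromethyl member, -76.1 kcal/mol, and the cyanomethyl member, -75.1 kcal/mol, about the same; the 3-furyl member, -73.6 kcal/mol.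

The saddle points come next. By bond order is meant the Wiberg bond order in the IAO basis, by charge the IAO charge, at B3LYP-D3(BJ)/def2-SVP. The transition state is early in all four members. And the C5-C7 distance at the transition state? In rising order of the length of C5-C7 at the transition state: the oxazol-2-yl member, 2.48 Å; the 3-furyl member, 2.52 Å; the cyanomethyl member, 2.60 Å, and the difluoromethyl member, 2.61 Å, about the same. Does the barrier go along with this distance? Among the four members, in three of the four pairs that differ in both, the lower barrier in electronic energy above the complex of the two partners at ωB97M-V/def2-TZVP//B3LYP-D3(BJ)/def2-SVP in the gas phase goes with the longer C5-C7 distance at the transition state, in the other one with the shorter; in one further pair the barrier differs though that distance does not.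

The other new bond is C2-C9. The optimised structures have C2-C9 at 2.34 Å at the transition state of the cyanomethyl member and C2-C9 at 2.39 Å at the transition state of the difluoromethyl member. C2-C9 at the transition state of the oxazol-2-yl member, 2.40 Å, is shorter than C5-C7, 2.48 Å, and at the transition state of the oxazol-2-yl member, C2-C9 and C5-C7 are about equally far along. C5-C7 at the transition state of the 3-furyl member, 2.52 Å, is longer than C2-C9, 2.37 Å, and C2-C9 and C5-C7 are about equally far along at the transition state of the 3-furyl member.

Charges on the two alkyne carbons remain. In rising order of the charge on C9 at the transition state: the difluoromethyl member, -0.15 e; the oxazol-2-yl member, -0.12 e, and the cyanomethyl member, -0.11 e, and the 3-furyl member, -0.10 e, about the same. At the methyl-bearing end, in rising order of the charge on C7 at the transition state: the 3-furyl member, -0.07 e, and the cyanomethyl member, -0.06 e, about the same; the difluoromethyl member, -0.03 e, and the oxazol-2-yl member, -0.03 e, about the same. Does the barrier go along with the charge on C7? Among the four members, in every pair that differs in both, the lower barrier in electronic energy above the complex of the two partners at ωB97M-V/def2-TZVP//B3LYP-D3(BJ)/def2-SVP in the gas phase goes with the less negative charge on C7 at the transition state; in two further pairs the barrier differs though that charge does not.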